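An imine carbon with a hydrazine chain on it meets a carbon of ethene in `[H]/N=[CH:4]\[NH:7]NC.C=[CH2:1]>>[H]/N=[CH:4]\[CH:1]=C.CN[NH2:7]`. A class here gathers steps in which the same bonds change; in this step a carbon-carbon bond forms, a hydrogen-nitrogen bond forms, a carbon-hydrogen bond breaks and a carbon-nitrogen bond breaks; its fellow members are steps that start from two molecules, from a public data set, recomputed here. Membership goes by the changing bonds and by which of them share an atom, not by what else the molecules bear; the largest member has 10 non-hydrogen atoms.

What does each molecule bear at its reacting atoms? One reactant is `[H]/N=[CH:4]\[NH:7]NC`, a chain running from the imine nitrogen through C4 and N7 to a second nitrogen that bears a methyl group. C4 carries one hydrogen and a double bond to the imine nitrogen. N7 carries one hydrogen and single bonds to C4 and to the second nitrogen. The other reactant is ethene, `C=[CH2:1]`, where C1 carries H1 and one further hydrogen and is double-bonded to a methylene carbon.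

Which bonds change? N7-C4 breaks, and the hydrazine chain leaves C4. H1-C1 breaks, and H1 passes to N7, where N7-H1 forms. C4-C1 forms, the new carbon-carbon bond. At the saddle point C4, N7, H1 and C1 form a ring of four atoms.

What comes out? One product is `[H]/N=[CH:4]\[CH:1]=C`, where C4 now bears a vinyl group through C1. The other is methylhydrazine, `CN[NH2:7]`, where N7 now bears two hydrogens, the former H1 among them.

Both barriers are electronic energies in the gas phase, counted from the separated molecules, on geometries from B3LYP-D3(BJ)/def2-SVP.

The barrier of this step: 83.4 kcal/mol at M06-2X/def2-TZVP; 83.6 kcal/mol at ωB97M-V/def2-TZVP; the move, +0.2 kcal/mol. That move has a median of 0.0 kcal/mol in its class (130 steps computed alike) and runs from -0.9 kcal/mol to +0.5 kcal/mol in eight of ten: this step lies inside that span.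

In the median the class hardly moves, by 0.0 kcal/mol: what matters is the allowance; take the barrier at M06-2X/def2-TZVP of a next step computed alike and add the median of its class; the barrier at ωB97M-V/def2-TZVP should lie within 0.9 kcal/mol of that: it held in eight of ten or more of these steps. This step's own barriers, 83.4 kcal/mol at M06-2X/def2-TZVP and 83.6 kcal/mol at ωB97M-V/def2-TZVP, differ by 0.2 kcal/mol; with the median added the sum reads 83.4 kcal/mol and misses by 0.2 kcal/mol: within the allowance. The 130 steps counted include this step.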